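Study notes on one cycloaddition with four rival paths. The diene `C[C:3]([CH:8]=[CH2:1])=[CH2:9]` carries its methyl group on C3. That carbon is bonded to the terminal methylene C9 on one side and to C8 on the other, and C8 leads on to the second terminal methylene, C1. The methyl group therefore stands right beside C9, while C8 separates it from C1. The dienophile `CNC(=O)[CH:4]=[CH2:2]` has the amide group, with a methyl on its nitrogen, on C4, and C2 is a plain methylene end.

As drawn, C1-C8 and C3-C9 are the double bonds of the diene, C8-C3 is the single bond between them, and C2-C4 is the double bond of the dienophile. On every path two bonds form. C8-C3 rises to a double bond, and C1-C8, C3-C9 and C2-C4 each drop to a single bond. The fork lies in which ends meet. In the meta pairing C1-C2 and C9-C4 form, giving `CNC(=O)[C@H:4]1[CH2:2][CH2:1][CH:8]=[C:3](C)[CH2:9]1`. In the para pairing C1-C4 and C9-C2 form, giving `CNC(=O)[C@H]1CC=C(C)CC1`. Each pairing comes in an endo and an exo version, and those two versions reach the same drawn product. That gives four named paths: endo meta, exo meta, exo para and endo para. All four transition states have the reacting atoms in a ring of six atoms, with the diene s-cis.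

The forecaster reasoned that the methyl group would polarize the diene and the amide would polarize the dienophile. The forecaster reasoned that the para pairing would suit the polarization of the two partners. The meta pairing was expected to couple two electron-rich ends and should sit higher. The forecaster judged that the amide carbonyl would gain some stabilizing overlap in the endo arrangement, and it judged that the exo arrangement would lose that overlap. Within each pairing endo should lie a little lower, and that preference was expected to be smaller than the regiochemical one. The forecaster expected that the barriers would rise from the endo para path through the exo para path and the endo meta path to the exo meta path.

Energies are given in electronic energy at ωB97M-V/def2-TZVP//B3LYP-D3(BJ)/def2-SVP in the gas phase, unless something else is named, and a barrier is counted from the separated molecules. On the ranking of the four paths, the blind forecast that the barriers would rise in the order the endo para path, the exo para path, the endo meta path and the exo meta path stays open: the calculation does not settle it: in rising order of the barrier in electronic energy above the separated molecules at ωB97M-V/def2-TZVP//B3LYP-D3(BJ)/def2-SVP in the gas phase: the endo para path, 17.8 kcal/mol, and the endo meta path, 18.0 kcal/mol, and the exo para path, 18.3 kcal/mol, and the exo meta path, 18.7 kcal/mol, about the same.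

Now the saddle points, path by path. The bond orders are of Wiberg's kind, in the IAO basis, at B3LYP-D3(BJ)/def2-SVP.

Take the endo meta path first, where the new bonds are C1-C2 and C9-C4. C9-C4 at the transition state of the endo meta path, 2.40 Å, is longer than C1-C2, 2.12 Å, and this saddle point has a synchronicity of 0.81 at the transition state of the endo meta path. On average the two forming bonds stand at 36% of their change in bond order at the transition state of the endo meta path.

The exo meta path forms the same two bonds. C1-C2 at the transition state of the exo meta path, 2.11 Å, is shorter than C9-C4, 2.40 Å, and the structure has a synchronicity of 0.82 at the transition state of the exo meta path. On average the two forming bonds stand at 36% of their change in bond order at the transition state of the exo meta path.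

The para paths give each end of the dienophile the other partner, with C1-C4 and C9-C2 as the new bonds. For the exo para path, C9-C2 at the transition state of the exo para path, 2.10 Å, is shorter than C1-C4, 2.44 Å, alongside a synchronicity of 0.79 at the transition state of the exo para path. On average the two forming bonds stand at 35% of their change in bond order at the transition state of the exo para path.

The endo para path closes the list of structures. C1-C4 at the transition state of the endo para path, 2.43 Å, is longer than C9-C2, 2.11 Å, alongside a synchronicity of 0.78 at the transition state of the endo para path. On average the two forming bonds stand at 35% of their change in bond order at the transition state of the endo para path.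

Placing all of them on the path, the transition state is early in all four paths.

Next, the gaps between barriers. For the two endo paths, the barrier in electronic energy above the separated molecules at ωB97M-V/def2-TZVP//B3LYP-D3(BJ)/def2-SVP in the gas phase of the endo para path and that of the endo meta path lie 0.2 kcal/mol apart, which counts as about the same. The endo para path and the endo meta path lie too close to name a winner. Within the para pairing, the barrier in electronic energy above the separated molecules at ωB97M-V/def2-TZVP//B3LYP-D3(BJ)/def2-SVP in the gas phase of the exo para path and that of the endo para path lie 0.5 kcal/mol apart, which counts as about the same. Over all four paths the calculation has a range of 0.9 kcal/mol between the lowest and the highest value of the barrier in electronic energy above the separated molecules at ωB97M-V/def2-TZVP//B3LYP-D3(BJ)/def2-SVP in the gas phase in the series.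

Past the saddle points come the products. In rising order of the reaction energy in electronic energy between the separate, relaxed molecules of the two sides at ωB97M-V/def2-TZVP//B3LYP-D3(BJ)/def2-SVP in the gas phase: the endo meta path, -47.1 kcal/mol, and the endo para path, -47.1 kcal/mol, and the exo meta path, -47.1 kcal/mol, and the exo para path, -47.1 kcal/mol, about the same.

A last pass through the four paths, in the same sequence as above. The endo meta path has a 10.7 kcal/mol barrier in electronic energy above the separated molecules at B3LYP-D3(BJ)/def2-SVP in the gas phase on the endo meta path. The exo meta path comes to an 11.9 kcal/mol barrier in electronic energy above the separated molecules at B3LYP-D3(BJ)/def2-SVP in the gas phase on the exo meta path. Then the exo para path shows an 11.5 kcal/mol barrier in electronic energy above the separated molecules at B3LYP-D3(BJ)/def2-SVP in the gas phase on the exo para path. The endo para path has a 10.4 kcal/mol barrier in electronic energy above the separated molecules at B3LYP-D3(BJ)/def2-SVP in the gas phase on the endo para path.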